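Start with what hangs on the two alkyne carbons in `CC(C)(c1ccccc1F)[C:4]#[CH:5].Cl[B:8](Cl)[Cl:1]>>CC(C)(c1ccccc1F)/[C:4](=[CH:5]/[B:8](Cl)Cl)[Cl:1]`. As drawn, from left to right, this step is a haloboration of an alkyne, boron and the halogen adding to one side over four centres. C5 is the open end of the alkyne and carries one hydrogen. C4 is the inner alkyne carbon and carries a carbon that bears two methyl groups and an aryl ring, with no hydrogen on that carbon. The aryl ring is a six-membered benzene ring with a fluorine on the ring position right beside the point of attachment.

The left side holds two molecules. One is the terminal alkyne `C#CC(C)(C)c1ccccc1F`. The other is boron trichloride, `Cl[B:8](Cl)[Cl:1]`, in which the boron, B8, carries three chlorines, one of them labelled Cl1. The right side holds a single molecule, the alkenyl dichloroborane `CC(C)(/C(Cl)=C/B(Cl)Cl)c1ccccc1F`, and every atom of the two starting molecules ends up in it.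

Two bonds are new on the product side, C5-B8 and C4-Cl1. One bond is gone, B8-Cl1, as Cl1 passes from B8 to C4. C5-C4 is a triple bond on the left and a double bond on the right. In the product, C5 carries its hydrogen and the boron, and the boron has two chlorines left on it. C4 carries Cl1 and the carbon with the two methyl groups and the aryl ring. Across the double bond as drawn, B8 is cis to Cl1 and trans to that carbon.

All energies are electronic energies in the gas phase; reaction energies are differences between the separate, relaxed molecules of the two sides; one set of geometries, optimised at B3LYP-D3(BJ)/def2-SVP, serves both levels. The reaction energy of this step is -17.8 kcal/mol at M06-2X/def2-TZVP, -19.4 kcal/mol at ωB97M-V/def2-TZVP: the reaction energy shifts by -1.6 kcal/mol. Within the class, over 62 counted steps, the median shift is -1.2 kcal/mol, with eight of ten between -1.7 kcal/mol and -0.5 kcal/mol; this step, one of those counted, lies inside that span. For a further step of this class, take 1.2 kcal/mol off its reaction energy at M06-2X/def2-TZVP to estimate the one at ωB97M-V/def2-TZVP, allowing 0.7 kcal/mol (how far the span above reaches from its median); the margin tells how well the one level can stand in for the other in this class, not how accurate either is. Worked on this step, -17.8 kcal/mol less 1.2 kcal/mol makes -19.0 kcal/mol, where ωB97M-V/def2-TZVP gives -19.4 kcal/mol, 0.4 kcal/mol away, inside the margin.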